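Note to self, the step as drawn: `CS(=O)(=O)[C:9]([CH:2]=[CH2:6])=[CH2:8].COCC[CH:3]=[O:1]>>COCC[C@@H:3]1[CH2:6][CH:2]=[C:9](S(C)(=O)=O)[CH2:8][O:1]1`.

The forecaster thought that both molecules looked electron-poor. The step drawn here, read from left to right, is a hetero-Diels-Alder reaction of a diene with a heterodienophile. Partner A is `[CH2:6]=[CH:2][C:9](=[CH2:8])S(C)(=O)=O`, which bears C2, C6, C8 and C9, and partner B is `COCC[CH:3]=[O:1]`, which bears O1 and C3.

Reading the drawing: C6, C2, C9 and C8 make up the diene chain, and C9 carries the sulfonyl group. C3 and O1 are the carbonyl of the aldehyde, with the ether chain on C3. Two bonds form, C6-C3 and C8-O1, and a six-membered ring with one oxygen closes. C2-C9 rises to a double bond, while C6-C2, C9-C8 and C3-O1 each drop to a single bond.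

Back to the forecaster's line of thought. It reasoned that the sulfonyl group would pull electrons out of the diene and make C8 its most electrophilic carbon. The forecaster judged C3 to be the electrophilic end of the aldehyde and O1 to be a weak nucleophile. It reasoned that this mismatch would leave no clean electronic pairing in either direction. It concluded that the barrier should stand well above that of a matched diene and dienophile. For the geometry, the forecaster expected C6 to be the more nucleophilic diene end because C6 stands remote from the sulfonyl group. It expected a short C6-C3 at the transition state and a long C8-O1. It pictured the ring closure in mid-course, so the transition state should be central.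

Now the calculation. The path runs in one stage. What follows is electronic energy at ωB97M-V/def2-TZVP on geometries from B3LYP-D3(BJ)/def2-SVP in the gas phase, with each barrier counted from the separated molecules, wherever nothing else is named. This step's numbers are for its endo transition state, which lies above the exo one.

How high is the climb? One figure to note is a barrier that comes to 15.2 kcal/mol in electronic energy above the separated molecules at B3LYP-D3(BJ)/def2-SVP in the gas phase. The figure I want to remember is a barrier that comes to 22.6 kcal/mol in electronic energy above the separated molecules at ωB97M-V/def2-TZVP//B3LYP-D3(BJ)/def2-SVP in the gas phase. The blind forecast of 27.0 kcal/mol for the barrier in electronic energy above the separated molecules at ωB97M-V/def2-TZVP//B3LYP-D3(BJ)/def2-SVP in the gas phase came out 4.4 kcal/mol too high.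

The far end of the step carries a -31.5 kcal/mol reaction energy in electronic energy between the separate, relaxed molecules of the two sides at ωB97M-V/def2-TZVP//B3LYP-D3(BJ)/def2-SVP in the gas phase.

Next, the cost of bending each partner into its shape at the saddle point. The electronic distortion energy of partner B at B3LYP-D3(BJ)/def2-SVP in the gas phase, 14.0 kcal/mol, is smaller than that of partner A, 26.9 kcal/mol. Against this stands an electronic interaction energy of -25.6 kcal/mol between the two distorted partners at the transition state at B3LYP-D3(BJ)/def2-SVP in the gas phase. For the frontier orbitals, the gap from the HOMO of partner B to the LUMO of partner A at B3LYP-D3(BJ)/def2-SVP, 5.1 eV, is smaller than the gap from the HOMO of partner A to the LUMO of partner B at B3LYP-D3(BJ)/def2-SVP, 6.5 eV.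

On to the geometry, starting with the carbon-carbon contact. The optimised saddle point has C6-C3 at 2.17 Å at the transition state. The forecast of 2.05 Å for C6-C3 came out 0.12 Å too short, which counts as a hit. The carbon-oxygen contact comes next, and the structure shows C8-O1 at 1.87 Å. The forecast of 2.30 Å for C8-O1 came out 0.43 Å too long. For scale, the closed ring has C6-C3 at 1.54 Å at the product end of the path and C8-O1 at 1.41 Å.

Now the electronic side of the same structure. Bond orders are Wiberg bond orders in the IAO basis and charges are IAO charges, at B3LYP-D3(BJ)/def2-SVP. Of the two new bonds, the bond order of C6-C3 at the transition state, 0.39, is smaller than that of C8-O1, 0.46. Along the diene chain stand C2-C9 with a bond order of 1.37 at the transition state, C6-C2 with a bond order of 1.47 and C9-C8 with a bond order of 1.38. The old carbonyl shows C3-O1 with a bond order of 1.42.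

Charges, each atom in its pair: the carbonyl carbon has a charge of 0.28 e on C3 at the reactant end of the path and a charge of 0.19 e on C3 at the transition state. The sulfonyl-side end of the diene has a charge of -0.23 e on C8 at the reactant end of the path and a charge of -0.11 e on C8 at the transition state.

Last question: how far has the ring closure come? C6-C3 stands at 39% of its change in bond order, and C8-O1 stands at 47% of its change in bond order. The two forming bonds have made 43% of their change in bond order on average, and the structure has a synchronicity of 0.91 at the transition state. The blind forecast that the transition state would be central holds: the saddle point is central.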